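How high is the barrier in this step? Start with the drawing: `[Pd+:1](<-[P:4](c1ccccc1)(c1ccccc1)c1ccccc1)([c:3]1c2ccc(cc2sc1Cn1ccnc1)C(O)=O)<-[OH:2][B-:6](O)(O)[c:5]1ccc(F)cc1>>[Pd:1]([c:3]1c2ccc(cc2sc1Cn1ccnc1)C(O)=O)([c:5]1ccc(cc1)F)(<-[OH:2][B:6](O)O)<-[P:4](c1ccccc1)(c1ccccc1)c1ccccc1`

The change drawn is a transmetalation from boron to palladium. Pd1 holds C3, a benzothiophene carbon with an imidazole arm on the neighbouring ring carbon and a carboxylic acid on the benzene ring. It also holds O2, a hydroxyl oxygen that links the metal to B6. Pd1 carries triphenylphosphine through P4. B6 carries two other hydroxyl groups and the fluorophenyl ring through C5. The drawing leaves it out, but C5 bridges B6 and Pd1 from the start. Pd1-C5 forms and C5-B6 breaks. Both energies and geometries were taken from OrbMol v2, which is a neural network potential.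

Before any numbers, the forecaster pictured a cationic palladium centre with O2 opposite C3, a strong donor that left the O2 link long and weak. C5 seemed to sit already in the open site opposite P4, touching the metal, and the forecaster judged that little reorganisation was needed beyond sliding that carbon from a loose contact into a true sigma bond. The ring of Pd1, O2, B6 and C5 was expected to stay closed through the saddle point, with B6 relaxing from tetrahedral towards planar as electron density left the C5-B6 bond for the metal. The fluorine was taken to trim the carbon's nucleophilicity only a little, and the forecaster still counted the ring as a good migrating group. Losing charge on boron looked like the driving force, with neutral boric acid leaving while still attached through O2. A negatively charged boronate facing a cationic metal argued for a modest barrier, though the forecaster thought the strained ring and the phosphine opposite kept it from being trivial. The forming bond was pictured as a little beyond its final length at the saddle point, and the breaking bond as stretched well past its initial one.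

The potential approximates ωB97M-V/def2-TZVPD. Around Pd1, C5 faces P4 and O2 faces C3 at the top of the barrier. Pd1-C5 runs from 2.30 Å in the starting form to 2.13 Å at the top of the barrier and to 2.03 Å in the final form. The guess for the forming bond at the saddle point, 2.22 Å, came out 0.09 Å too long. In the starting form C5-B6 is 1.65 Å, at the top of the barrier 2.01 Å. The guess of 1.90 Å for the breaking bond at the transition state turned out 0.11 Å too short. The angle Pd1-C5-B6 is 85° in the starting form and 76° at the top of the barrier. In the starting form B6-O2 is 1.55 Å, at the top of the barrier 1.47 Å, in the final form 1.40 Å. The total of the angles between the oxygens at B6 moves from 330° through 343° at the top of the barrier to 360°. Pd1-P4 stands at 2.31 Å at the top of the barrier, against 2.25 Å in the starting form and 2.38 Å in the final form. Pd1-C3 keeps the value 1.98 Å from start to end.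

The zero is the starting minimum, in gas-phase electronic energy, where nothing else is named. The step has to cross a barrier of 11.3 kcal/mol in electronic energy. The path started from a single initial conformer. The guess for the barrier in electronic energy, 12.0 kcal/mol, came out 0.7 kcal/mol too high. The step also carries a barrier of 10.4 kcal/mol in free energy at 298 K, low modes after Grimme. The end lies at -0.9 kcal/mol in electronic energy against the start, which counts as level. In free energy at 298 K the end lies at -2.4 kcal/mol against the start. No further arrangement of the groups round palladium was computed.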